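`C[CH2:4][CH:3](N)[C:6](C)(C)[O:1]N`

The ring of atoms in which the bonds change is, at the saddle point, a ring of four atoms, C3, C4, C6 and O1, and the reaction as drawn is `C[CH2:4][CH:3](N)[C:6](C)(C)[O:1]N>>C[CH2:4][C:6](C)(C)[CH:3](N)[O:1]N`. A carbon-carbon bond forms, a carbon-oxygen bond forms, a carbon-carbon bond breaks and a carbon-oxygen bond breaks: this step and the other members of its class, steps that start from one molecule, taken from two public data sets and computed anew, share this pattern of bonds. In the steps of one class the same bonds change and the same ones share an atom; the members have at most 10 non-hydrogen atoms. The reactant is a single open-chain molecule with no ring in it as drawn. C3 carries one hydrogen and an amino group, and it is bonded to both C4 and C6. C4 is a methylene carbon with a methyl group on it, and the two carbons make up an ethyl group on C3. C6 carries two methyl groups and has no hydrogen. Its fourth bond goes to O1, and O1 in turn is bonded to the nitrogen of a second amino group. The four changes run around the ring atoms in two pairs. C3-C4 breaks and C6-C4 forms, while C6-O1 breaks and C3-O1 forms. Each of the four ring atoms has a share in exactly two of these bonds. The product is again an open chain, and its new bonds are C6-C4 and C3-O1. C6 now bears an ethyl group and two methyl groups, and C3 now bears O1 with its amino group, along with its own amino group and hydrogen. B3LYP-D3(BJ)/def2-SVP for energies, geometries and harmonic frequencies alike, an ideal gas at 298.15 K and 1 atm; in this class one molecule passes through the saddle point, and barriers count from the minimum at the reactant end of the path. A Gibbs free energy of activation adds to the electronic barrier the changes in zero-point energy, thermal enthalpy and, times minus the temperature, entropy. This step's barrier: 77.6 kcal/mol in electronic energy, 72.5 kcal/mol in free energy; the correction is -5.1 kcal/mol. Taken alone the entropy term amounts to -1.2 kcal/mol; with one molecule, translation is kept and rotation nearly so, and what changes is vibration. Four in five of 92 counted steps of the class show a correction from -6.5 kcal/mol to -2.4 kcal/mol, median -4.9 kcal/mol; this step's correction lies inside that range. To estimate a further step of this class, take 4.9 kcal/mol off its electronic barrier and expect to be within 2.5 kcal/mol, as for at least four in five counted steps. The rule's answer for this step is 72.7 kcal/mol, the calculated barrier 72.5 kcal/mol; they part by 0.2 kcal/mol: inside the margin. This step's electronic barrier is better taken from ωB97M-V/def2-TZVP, which on the same geometries gives 85.7 kcal/mol.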